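Which groups sit on the reacting atoms? The reactant `O=[C:9]([OH:3])[CH:2]1CC[C:1]1=[O:6]` is a four-membered ring with a ketone at C1 and a carboxylic acid group on the neighbouring ring carbon C2. The step as drawn is `O=[C:9]([OH:3])[CH:2]1CC[C:1]1=[O:6]>>C1C[CH:2]=[C:1]1[OH:6].O=[C:9]=[O:3]`. The class of this step gathers steps that start from one molecule, drawn from two public data sets and recomputed alike, in each of which, as here, a hydrogen-oxygen bond forms, a carbon-carbon bond breaks, a hydrogen-oxygen bond breaks, a carbon-carbon single bond becomes a double bond, a carbon-oxygen single bond becomes a double bond and a carbon-oxygen double bond becomes a single bond. Of a structure only the changing bonds, and which of them have an atom in common, decide on membership; 10 non-hydrogen atoms is the largest member's size.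

How are the reacting atoms joined in the reactant? C9 is bonded to C2, to a carbonyl oxygen and to O3, and O3 bears H3. O6 is the ketone oxygen on C1. C2 also bears one hydrogen, and the other two ring atoms are methylene groups.

Which bonds change? O3-H3 breaks and O6-H3 forms, which carries H3 from the acid group to the ketone oxygen. C2-C9 breaks, and C9 is lost from the ring. C9-O3 rises to a double bond, C2-C1 rises to a double bond and C1-O6 drops to a single bond. At the saddle point H3, O3, C9, C2, C1 and O6 form a ring of six atoms.

What comes out? The products are the enol `[OH:6][C:1]1=[CH:2]CC1`, a cyclobutene ring with a hydroxyl group on C1, and carbon dioxide, `O=C=O`.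

Counted from the minimum at the reactant end of the path: electronic energies, gas phase, geometries from B3LYP-D3(BJ)/def2-SVP throughout. +3.8 kcal/mol: by so much this step's barrier moves from B3LYP-D3(BJ)/def2-SVP, 25.9 kcal/mol, to ωB97M-V/def2-TZVP, 29.7 kcal/mol. The 36 steps of its class computed alike show +6.0 kcal/mol in the median for that change, eight of ten between +4.0 kcal/mol and +7.6 kcal/mol: this step lies under the lower end of that span. With the median of the class added, the barrier at B3LYP-D3(BJ)/def2-SVP met the one at ωB97M-V/def2-TZVP within 2.0 kcal/mol in eight of ten or more of the counted steps; the same sum and allowance serve for a next step computed alike. Taken as it is, this step's barrier at B3LYP-D3(BJ)/def2-SVP misses the one at ωB97M-V/def2-TZVP by 3.8 kcal/mol; once the median is added the distance is 2.2 kcal/mol (the sum: 31.9 kcal/mol): outside the allowance. This step is itself among the 36 steps counted.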